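Let us begin with what stands on the board. The azide `[N-:6]=[N+:7]=[N:3]c1ccc(Cl)cc1` carries its chain of three nitrogens on a chlorophenyl ring: N3 is the nitrogen bonded to the ring, N7 is the middle one with the formal positive charge, and N6 is the terminal one with the formal negative charge. The partner `C/[CH:5]=[CH:8]/C=O` has a carbon-carbon double bond between C5 and C8. C5 bears the methyl group, and C8 bears the aldehyde group.

Written with labels, the step is `Clc1ccc([N:3]=[N+:7]=[N-:6])cc1.C/[CH:5]=[CH:8]/C=O>>C[C@H:5]1[N:6]=[N:7][N:3](c2ccc(Cl)cc2)[C@@H:8]1C=O`. Two bonds form: N3-C8 is a new bond, and N6-C5 is a new bond. C8-C5 drops to a single bond, and so does N3-N7. The product `C[C@H:5]1[N:6]=[N:7][N:3](c2ccc(Cl)cc2)[C@@H:8]1C=O` is a five-membered heterocycle, with the chlorophenyl group still on N3 and the aldehyde on the neighbouring carbon C8. At the saddle point the reacting atoms N3, N7, N6, C5 and C8 form a ring of five atoms, and the aldehyde's carbonyl group is s-trans to the reacting C8-C5 double bond.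

Before any energy goes on the board, we fix our convention: the level is B3LYP-D3(BJ)/def2-SVP in the gas phase and the energies are given in electronic energy, unless something else is named; a barrier is counted from the separated molecules. The saddle point and the minima on both sides are optimised there, and every other level is a single point on those geometries.

What do we want to know? How high is the barrier of this step, and what does a change of level do to that number?

We take the shifts one level at a time. As for the dispersion term, at B3LYP-D3(BJ)/def2-SVP, in electronic energy, the D3(BJ) dispersion term lowers the barrier, counted from the separated molecules, by 7.8 kcal/mol. Next, in electronic energy in the gas phase, the change from B3LYP-D3(BJ)/def2-SVP to PBE0-D3(BJ)/def2-SVP//B3LYP-D3(BJ)/def2-SVP moves the barrier, counted from the separated molecules, by 0.4 kcal/mol, which counts as about the same. With the other basis set, in electronic energy in the gas phase, the change from B3LYP-D3(BJ)/def2-SVP to PBE0-D3(BJ)/def2-TZVP//B3LYP-D3(BJ)/def2-SVP raises the barrier, counted from the separated molecules, by 3.4 kcal/mol. Then we turn to the remaining two levels. In electronic energy in the gas phase, the change from B3LYP-D3(BJ)/def2-SVP to ωB97X-D/def2-SVP//B3LYP-D3(BJ)/def2-SVP raises the barrier, counted from the separated molecules, by 4.1 kcal/mol. Finally, in electronic energy in the gas phase, the change from B3LYP-D3(BJ)/def2-SVP to ωB97M-V/def2-TZVP//B3LYP-D3(BJ)/def2-SVP raises the barrier, counted from the separated molecules, by 6.6 kcal/mol.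

Now we write the barriers themselves side by side: on the geometries optimised at B3LYP-D3(BJ)/def2-SVP, the saddle point's and those of the minima on both sides, the barrier in electronic energy above the separated molecules in the gas phase comes to 12.8 kcal/mol at B3LYP-D3(BJ)/def2-SVP, 20.6 kcal/mol at B3LYP/def2-SVP, 12.4 kcal/mol at PBE0-D3(BJ)/def2-SVP, 16.2 kcal/mol at PBE0-D3(BJ)/def2-TZVP, 19.4 kcal/mol at ωB97M-V/def2-TZVP and 16.9 kcal/mol at ωB97X-D/def2-SVP.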